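Notes on one diene and one aldehyde, four ways to react. Start with what sits on the reacting atoms. The diene is `C1C[C:1]([CH:3]=[CH2:6])=[CH:7]C1`. C7 is a ring carbon with one hydrogen, C1 is the ring carbon next to it and carries the vinyl group, C3 is the inner vinyl carbon, and C6 is a bare methylene end. The other partner is `O=C[CH:9]=[CH2:4]`. C9 bears the formyl group, and C4 is a bare methylene end. So each partner has one dressed end and one bare end, and there are two ways to join them.

On path 3 and path 4, C6-C9 and C7-C4 form. On path 1 and path 2, C6-C4 and C7-C9 form. The labelled reaction for path 3 is `C1C[C:1]([CH:3]=[CH2:6])=[CH:7]C1.O=C[CH:9]=[CH2:4]>>O=C[C@H:9]1[CH2:6][CH:3]=[C:1]2CCC[C@H:7]2[CH2:4]1`. On all four, C3-C1 rises to a double bond. C6-C3 drops to a single bond, C1-C7 drops to a single bond, and C9-C4 drops to a single bond. The paths also go by name: path 3 and path 1 are endo, path 4 and path 2 are exo, and in all four the formyl group is s-cis to the reacting C9-C4 double bond, with the reacting atoms in a ring of six at the transition state. Path 3 ends at `O=C[C@H]1CC=C2CCC[C@H]2C1`, path 1 at `O=C[C@@H]1CCC=C2CCC[C@@H]21`, path 2 at `O=C[C@@H]1CCC=C2CCC[C@H]21` and path 4 at `O=C[C@@H]1CC=C2CCC[C@H]2C1`.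

The forecaster reasoned that C7 would be a tight place for C9 to land. It thought that this bond would build two adjacent stereocentres against the cyclopentane ring. It reasoned that the formyl group would press on the ring methylene groups there. C6 should be the open site and the softest one. The forecaster expected that path 3 and path 4 would lie below path 1 and path 2. It reasoned that an endo approach would gain overlap between the carbonyl and the diene system. Inside each pair, the forecaster expected that the endo path would come in below the exo path.

Now the barriers. The level is ωB97M-V/def2-TZVP//B3LYP-D3(BJ)/def2-SVP in the gas phase and the energies are given in electronic energy, unless something else is named; a barrier is counted from the separated molecules. The blind forecast that the barriers would rise in the order path 3, path 4, path 1 and path 2 does not hold: in rising order of the barrier in electronic energy above the separated molecules at ωB97M-V/def2-TZVP//B3LYP-D3(BJ)/def2-SVP in the gas phase: path 3, 14.5 kcal/mol, and path 1, 14.7 kcal/mol, about the same; path 2, 16.8 kcal/mol, and path 4, 17.6 kcal/mol, about the same.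

Path 3 against path 1: the barrier in electronic energy above the separated molecules at ωB97M-V/def2-TZVP//B3LYP-D3(BJ)/def2-SVP in the gas phase of path 1 and that of path 3 lie 0.2 kcal/mol apart, which counts as about the same. Path 3 and path 1 lie too close to name a winner. Setting path 4 beside path 3, the barrier in electronic energy above the separated molecules at ωB97M-V/def2-TZVP//B3LYP-D3(BJ)/def2-SVP in the gas phase of path 4 lies 3.1 kcal/mol above that of path 3. Setting path 2 beside path 3, the barrier in electronic energy above the separated molecules at ωB97M-V/def2-TZVP//B3LYP-D3(BJ)/def2-SVP in the gas phase of path 2 lies 2.3 kcal/mol above that of path 3.

Next, the new bonds at each transition state. The charges are IAO charges and the bond orders are of Wiberg's kind, in the IAO basis, at B3LYP-D3(BJ)/def2-SVP. Start with the joining through C6-C9 and C7-C4. On the endo path, C7-C4 has covered 47% of the way to its product bond order at the transition state of path 3, while C6-C9 has covered 22% of the way to its product bond order. At the transition state of path 3, C7-C4 is further along than C6-C9. On the exo path of that joining, C7-C4 has covered 47% of the way to its product bond order at the transition state of path 4, while C6-C9 has covered 25% of the way to its product bond order. C7-C4 is further along than C6-C9 at the transition state of path 4.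

Now the other joining, through C6-C4 and C7-C9. On its endo path, C6-C4 has covered 47% of the way to its product bond order at the transition state of path 1, while C7-C9 has covered 19% of the way to its product bond order. At the transition state of path 1, C7-C9 is less advanced than C6-C4. On its exo path, C6-C4 has covered 45% of the way to its product bond order at the transition state of path 2, while C7-C9 has covered 22% of the way to its product bond order. At the transition state of path 2, C6-C4 is further along than C7-C9. As for where the saddle points sit along the way, the transition state is early in all four paths.

Charges, atom by atom across the paths. C7 is the one ring carbon among the four reacting ends. The endo pair has -0.11 e on C7 at the transition state of path 3 and -0.11 e on C7 at the transition state of path 1. The exo pair has -0.10 e on C7 at the transition state of path 2 and -0.10 e on C7 at the transition state of path 4. Then C9, the carbon with the formyl group. The endo pair has -0.21 e on C9 at the transition state of path 3 and -0.21 e on C9 at the transition state of path 1. The exo pair has -0.21 e on C9 at the transition state of path 2 and -0.21 e on C9 at the transition state of path 4.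

Past the saddle points lie the four products. In rising order of the reaction energy in electronic energy between the separate, relaxed molecules of the two sides at ωB97M-V/def2-TZVP//B3LYP-D3(BJ)/def2-SVP in the gas phase: path 3, -43.6 kcal/mol, and path 4, -43.5 kcal/mol, and path 2, -43.2 kcal/mol, about the same; path 1, -41.7 kcal/mol.

Last, the four barriers again, now at the level that made the geometries. The calculation puts down a 7.5 kcal/mol barrier in electronic energy above the separated molecules at B3LYP-D3(BJ)/def2-SVP in the gas phase on path 3. Beside it stands a 6.9 kcal/mol barrier in electronic energy above the separated molecules at B3LYP-D3(BJ)/def2-SVP in the gas phase on path 1. Then comes a 9.2 kcal/mol barrier in electronic energy above the separated molecules at B3LYP-D3(BJ)/def2-SVP in the gas phase on path 2. And there is a 10.6 kcal/mol barrier in electronic energy above the separated molecules at B3LYP-D3(BJ)/def2-SVP in the gas phase on path 4.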